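`CC(=O)[CH:7]=[N+:9]=[N-:6].CC(C)[C:5]#[CH:4]>>CC(=O)[C@H:7]1[N:9]=[N:6][C:5](C(C)C)=[CH:4]1`

`[CH2:7]=[N+:9]=[N-:6].CC(C)[C:5]#[CH:4]>>CC(C)[C:5]1=[CH:4][CH2:7][N:9]=[N:6]1`

As drawn, from left to right, either reaction is a 1,3-dipolar cycloaddition of a diazo compound to an alkyne.

The one change sits on C7: the acetyl member carries an acetyl group there, and the hydrogen member carries a hydrogen in its place. C7 is the carbon end of the diazo compound, and it gains a bond in the reaction, so the changed group stands directly on a reacting atom. Besides that group, C7 has one further hydrogen in each member. Each diazo compound is a chain of C7, N9 and N6, drawn with a formal plus charge on N9 and a formal minus charge on N6. The alkyne is the same in both reactions: C4 is its terminal carbon, with one hydrogen, and C5 is its inner carbon, with an isopropyl group. In both reactions two bonds form, C7-C4 and N6-C5. C7-N9 drops to a single bond, and the triple bond C4-C5 becomes a double bond. Each product is a neutral five-membered ring, running C7, N9, N6, C5, C4, with double bonds at N9-N6 and C4-C5 and the isopropyl group on C5. In the acetyl member's product C7 is a stereocentre holding the acetyl group; in the hydrogen member's product C7 is a methylene carbon.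

Which barrier is the lower is said only for gaps over 1.0 kcal/mol; either member's barrier starts from the separated molecules; each structure is the one optimised at B3LYP-D3(BJ)/def2-SVP, whatever the level of its energy; electronic energy and the gas phase hold for every barrier here.

The acetyl member comes to a barrier of 21.3 kcal/mol at B3LYP/def2-SVP, the hydrogen member to one of 18.5 kcal/mol: the two lie 2.8 kcal/mol apart, and the hydrogen member has the lower barrier.

At B3LYP-D3(BJ)/def2-SVP one finds a barrier of 14.4 kcal/mol for the acetyl member and of 13.4 kcal/mol for the hydrogen member; at 1.0 kcal/mol apart the two are too close to call.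

The change from B3LYP/def2-SVP to B3LYP-D3(BJ)/def2-SVP moves the acetyl member's barrier by -6.9 kcal/mol and the hydrogen member's by -5.1 kcal/mol: the gap (the hydrogen member's barrier less the acetyl member's) goes from -2.8 kcal/mol to -1.0 kcal/mol and so moves by 1.8 kcal/mol.

Taking the counted pairs of the class together, 327 pairs of 313 reactions, the median size of a barrier's move is 6.9 kcal/mol, that of a gap's move 0.7 kcal/mol; 1.8 kcal/mol or less holds for eight of ten gaps; among the 238 pairs with a called gap at B3LYP/def2-SVP the order is the same at B3LYP-D3(BJ)/def2-SVP for 184, the other way round for 11 and too close to call for 43; the count holds this pair too.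

With a further pair of the class in view, the gap at B3LYP/def2-SVP stands for the gap at B3LYP-D3(BJ)/def2-SVP, give or take 1.8 kcal/mol in eight cases of ten; a barrier by itself moves by 6.9 kcal/mol in the median, at least twice as far as a gap (0.7 kcal/mol); how true either level is lies outside these numbers.

This pair's own move of the gap, 1.8 kcal/mol, lies within the 1.8 kcal/mol of eight in ten; the hydrogen member has the lower barrier at B3LYP/def2-SVP; at B3LYP-D3(BJ)/def2-SVP the two are too close to call.

How often such an estimate holds was counted on some computed cases of the class; for further cases it may hold less often.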